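`C[C@@:9]1(c2cccc(Cl)c2)[CH:7]=[CH:8][O:5]1>>C/[C:9](c1cccc(Cl)c1)=[CH:7]/[CH:8]=[O:5]`

`C[C@@:9]1(C(F)F)[CH:7]=[CH:8][O:5]1>>C/[C:9](C(F)F)=[CH:7]/[CH:8]=[O:5]`

The two reactions shown share their class: either one, taken from left to right as drawn, is a four-electron ring opening of a 2H-oxete.

What stays the same in both reactions is the reacting core: the 3-chlorophenyl member and the difluoromethyl member both run on the atoms O5, C7, C8 and C9, and both carry a methyl group on C9. The left-hand side of each reaction is a four-membered ring of one oxygen and three carbons. In it, O5 is joined to C8 and C9, while C7 is joined to C8 by a double bond and to C9 by a single bond. The right-hand side of each has no oxete ring: it is an open-chain aldehyde with the atoms in the row C9, C7, C8, O5.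

Four bonds differ between the two sides. O5-C9 breaks. C8-C7 drops to a single bond. O5-C8 rises to a double bond, the aldehyde carbonyl, and C7-C9 rises to a double bond.

The one changed group is the 3-chlorophenyl group in the 3-chlorophenyl member and the difluoromethyl group in the difluoromethyl member. On the left-hand side it sits on C9, a ring carbon and directly on an atom whose bonds change. On the right-hand side it sits on the same atom, now a carbon of a double bond, two bonds from C8 and three from O5.

The four numbers rest on the structures optimised in the gas phase; what is compared throughout is the electronic reaction energy at B3LYP-D3(BJ)/def2-SVP; either member's reaction energy is a difference between the reactant and the product, each at its lowest located minimum: right-hand side less left-hand side; lower means more negative or less positive, and a lower member is named only where the two differ by more than 1.0 kcal/mol.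

In the gas phase the 3-chlorophenyl member shows a reaction energy of -28.3 kcal/mol, the difluoromethyl member one of -24.9 kcal/mol; the two differ by 3.4 kcal/mol, with the 3-chlorophenyl member the lower.

For the reaction energy in a conductor-like polarizable continuum model of toluene the calculation returns -29.3 kcal/mol for the 3-chlorophenyl member and -25.2 kcal/mol for the difluoromethyl member, so that the 3-chlorophenyl member lies 4.1 kcal/mol lower.

On paper, the difluoromethyl member's reaction forwards and the 3-chlorophenyl member's backwards add up to an exchange, whose energy is the difluoromethyl member's reaction energy less the 3-chlorophenyl member's.

Between the gas phase and the conductor-like model of toluene the shifts in reaction energy are -1.0 kcal/mol for the 3-chlorophenyl member, -0.3 kcal/mol for the difluoromethyl member; the difference between the two changes by 0.7 kcal/mol, from +3.4 kcal/mol to +4.1 kcal/mol.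

For this class the count runs over 368 pairs, which draw on 264 reactions: a pair's difference changes by a median of 0.3 kcal/mol, against 0.5 kcal/mol for a reaction energy alone, both as sizes; in eight pairs out of ten the change is 0.6 kcal/mol or less; ranking is possible in the gas phase for 303 pairs: in the conductor-like model of toluene the ranking comes out the same in 295, opposite in none, too close to call in 8; that count includes this pair.

For a pair of the class that was not counted, the difference in the gas phase is kept as the estimate in the conductor-like model of toluene, with 0.6 kcal/mol either way covering eight cases out of ten; of the 303 ranked pairs the ranking survives in 295; single reaction energies are shifted more, but less than twice as much: 0.5 kcal/mol against 0.3 kcal/mol in the median; the counts compare one setting with the other and give no verdict on the continuum model.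

The rule, applied to this pair, misses by 0.7 kcal/mol, outside the 0.6 kcal/mol allowed; in the gas phase as in the conductor-like model of toluene, the lower reaction energy belongs to the 3-chlorophenyl member.

How often such an estimate holds was counted on some computed cases of the class; for further cases it may hold less often.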